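Start with what the forecaster could see, and what it could not. It had the two drawn molecules, the list of bonds that change, and the method to be used. It had no energy, no length and no bond order from the calculation. You are in the same position for the next minute, so look at the structures with me.

Partner A is `[O-:1][N+:8]#[C:4]C(F)(F)F`, which bears O1, C4 and N8, and partner B is `CC(=O)O[CH:9]=[C:7](C)C`, which bears C7 and C9. The whole step is `FC(F)(F)[C:4]#[N+:8][O-:1].CC(=O)O[CH:9]=[C:7](C)C>>CC(=O)O[C@@H:9]1[O:1][N:8]=[C:4](C(F)(F)F)[C:7]1(C)C`. What has to happen? C4-C7 forms and O1-C9 forms, and with these two new bonds a five-membered ring is drawn in the product `CC(=O)O[C@@H:9]1[O:1][N:8]=[C:4](C(F)(F)F)[C:7]1(C)C`. C4 carries the trifluoromethyl group. C7 carries two methyl groups, and C9 carries the acetoxy group.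

How did the forecaster get from there to numbers? The forecaster reasoned that the trifluoromethyl group would pull electron density away from C4 and push down the empty orbital of that molecule. It reasoned that the acetoxy oxygen on C9 would feed density toward C7, and that the two methyl groups would add to it. The main interaction was expected to run from the filled orbital of the alkene to the empty orbital of the nitrile oxide. From this the forecaster concluded that C4-C7 should be the tighter contact at the saddle point and that O1-C9 should still be the longer one. The forecaster thought that so good a pairing should keep the barrier down. It expected the methyl groups and the trifluoromethyl group meeting at the new bond to cost something, and it expected a well-bound complex to add to the climb. The forecaster argued that a strong interaction and a large release of energy should place the transition state early.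

Now the calculation, beginning with geometry. Where does the carbon-carbon contact stand? The optimised saddle point has a C4-C7 distance of 2.24 Å at the transition state, against a C4-C7 distance of 1.52 Å at the product end of the path. The blind forecast of 2.15 Å for C4-C7 at the transition state came out 0.09 Å too short, which counts as a hit. And the oxygen end? There you find an O1-C9 distance of 2.45 Å, and in the closed ring an O1-C9 distance of 1.43 Å at the product end of the path. On that second distance, the blind forecast of 2.50 Å for O1-C9 at the transition state came out 0.05 Å too long, which counts as a hit.

How far have the bonds come? A word on definitions before we count: the charges are IAO charges and the bond orders are of Wiberg's kind, in the IAO basis, at B3LYP-D3(BJ)/def2-SVP. In these terms C4-C7 stands at 29% of its change in bond order at the transition state, and O1-C9 stands at 19% of its change in bond order. Over the pair, the two forming bonds have made 24% of their change in bond order on average. As to the place of the saddle point on the path, the blind forecast that the transition state would be early holds: the saddle point is early.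

Which way does charge flow? The orbital energies say that the gap from the HOMO of partner B to the LUMO of partner A at B3LYP-D3(BJ)/def2-SVP, 5.4 eV, is smaller than the gap from the HOMO of partner A to the LUMO of partner B at B3LYP-D3(BJ)/def2-SVP, 8.1 eV. At the saddle point partner A has taken up 0.14 e of charge at the transition state.

That leaves the energies, and you need the convention for them: energies are given in electronic energy at PBE0-D3(BJ)/def2-TZVP//B3LYP-D3(BJ)/def2-SVP in the gas phase, unless something else is named, and a barrier is counted from the complex of the two partners. What does ring closure return? Computed from end to end, the step has a -48.5 kcal/mol reaction energy in electronic energy between the minima at the two ends of the path at PBE0-D3(BJ)/def2-TZVP//B3LYP-D3(BJ)/def2-SVP in the gas phase. How high is the climb? With other functionals on the same structures you get a barrier of 19.7 kcal/mol in electronic energy above the complex of the two partners at ωB97M-V/def2-TZVP//B3LYP-D3(BJ)/def2-SVP in the gas phase. The value to judge by is a barrier of 17.0 kcal/mol in electronic energy above the complex of the two partners at PBE0-D3(BJ)/def2-TZVP//B3LYP-D3(BJ)/def2-SVP in the gas phase. The blind forecast of 11.0 kcal/mol for the barrier in electronic energy above the complex of the two partners at PBE0-D3(BJ)/def2-TZVP//B3LYP-D3(BJ)/def2-SVP in the gas phase came out 6.0 kcal/mol too low.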